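Notes to self on this one, starting from the drawing and the groups around the reacting atoms: `C[C:7]#[N+:4][CH-:5][C:8](CC#N)=[C:1](C)[CH3:9]>>C/[CH:7]=[N:4]/[CH:5]=[C:8](/CC#N)[C:1](C)=[CH2:9]`.

As drawn, from left to right, this step is a [1,6] shift of hydrogen from a methyl group, cis to the dipole on the far carbon of the vinyl group, to the nitrile carbon of a C-vinyl nitrile ylide, giving a 2-azatriene.

In the reactant, C7 carries a methyl group and is triply bonded to N4, which has the formal plus charge. N4 is joined to C5, a CH with the formal minus charge. C5 is attached to C8, which bears a cyanomethyl group and is double-bonded to C1. C1 carries two methyl groups; C9 is the carbon of one of them, and it holds H9. The chain linking the two hydrogen sites runs C9, C1, C8, C5, N4, C7, six atoms in all. H9 passes from C9 to C7: the H9-C9 bond breaks and the H9-C7 bond forms. C7 then holds its methyl group, the former H9 and a double bond to N4. C9-C1 rises to a double bond, with C9 as a methylene end. C8-C5 rises to a double bond, and C1-C8 drops to a single bond. The product carries no formal charges.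

As its zero a barrier has the reactant at its lowest located minimum; every barrier here is an electronic energy at B3LYP-D3(BJ)/def2-SVP; every structure stays as optimised in the gas phase; a solvent model changes the energy alone. This step's barrier stands at 13.0 kcal/mol in a conductor-like polarizable continuum model of acetonitrile and at 13.8 kcal/mol in the SMD (solvation model based on density) continuum model of acetonitrile: a change of +0.8 kcal/mol. Across the 166 steps counted in this class, this change of model moves the barrier by +0.6 kcal/mol in the median; +0.5 kcal/mol to +0.8 kcal/mol covers eight of ten steps; this step, itself not counted, lies at the upper edge of that span. Turning to a further step of this class, the barrier in the conductor-like model of acetonitrile plus 0.6 kcal/mol serves as the estimate of the one in the SMD model of acetonitrile; that estimate has a margin of 0.2 kcal/mol (so far does the span reach from its median); what the margin covers is the shift's spread among the counted steps, not a model's error. Taking this step as the case, 13.0 kcal/mol plus 0.6 kcal/mol is 13.6 kcal/mol; the barrier computed in the SMD model of acetonitrile is 13.8 kcal/mol, so that 0.2 kcal/mol lies between the two, inside the margin; the barrier in the conductor-like model of acetonitrile, left as it is, lies 0.8 kcal/mol from the value computed in the SMD model of acetonitrile.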